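The question is which bonds change in the step `O=C(C(F)(F)F)[C:8]#[N+:7][S-:6].C/[N:5]=[CH:4]/CCC#N>>C[N:5]1[C:8](C(=O)C(F)(F)F)=[N:7][S:6][C@H:4]1CCC#N` and where this step stands in its class, with what margin for a further step of that class.

In `O=C([C:8]#[N+:7][S-:6])C(F)(F)F`, C8 carries a carbonyl group whose other substituent is a trifluoromethyl group. C8 is triple-bonded to N7, which bears a formal positive charge, and N7 is bonded to the terminal atom S6, which bears a formal negative charge. In `C/[N:5]=[CH:4]/CCC#N`, N5 carries a methyl group and is double-bonded to C4, and C4 carries one hydrogen and a two-carbon chain that ends in a cyano group. As drawn, from left to right, this step is a 1,3-dipolar cycloaddition of a nitrile sulfide to an imine.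

Two bonds form. C8-N5 joins the carbon bearing the carbonyl group to the imine nitrogen, and S6-C4 joins the terminal sulfur to the imine carbon. No bond breaks outright: N5-C4 drops to a single bond, and C8-N7, drawn triple on the reactant side, is drawn double on the product side. The product `C[N:5]1[C:8](C(=O)C(F)(F)F)=[N:7][S:6][C@H:4]1CCC#N` is one molecule built on a five-membered ring of N5, C8, N7, S6 and C4, with two nitrogens, two carbons and one sulfur. It is drawn with no formal charges. N5 now has three single bonds, to the methyl group, C8 and C4. C8 has a nitrogen on either side within the ring, and its carbonyl group stands outside the ring. C4 now has four different substituents, namely S6, N5, hydrogen and the chain, and is drawn with a defined configuration.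

One set of geometries, optimised at B3LYP-D3(BJ)/def2-SVP, serves both levels; by reaction energy is meant the difference between the separate, relaxed molecules of the two sides; the energies are electronic, in the gas phase. This step's reaction energy reads -47.3 kcal/mol at B3LYP-D3(BJ)/def2-SVP and -54.2 kcal/mol at ωB97M-V/def2-TZVP, a shift of -6.9 kcal/mol. In this class, with 69 steps counted, the median shift is -5.4 kcal/mol and eight of ten fall between -6.8 kcal/mol and -4.4 kcal/mol; this step, one of those counted, lies under that span. With a further step of this class in hand, the estimate of the reaction energy at ωB97M-V/def2-TZVP is the value at B3LYP-D3(BJ)/def2-SVP less 5.4 kcal/mol, with a margin of 1.4 kcal/mol, that span's farthest reach from its median; it is the shift's spread that the margin measures: how near either level comes to the true value is another matter. For this step the rule yields -47.3 kcal/mol less 5.4 kcal/mol, that is -52.7 kcal/mol, where ωB97M-V/def2-TZVP gives -54.2 kcal/mol, 1.5 kcal/mol away, outside the margin.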